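Which bonds change in the step `FC(F)(F)c1ccc[c:2]([N+:5]#[C-:9])c1>>FC(F)(F)c1ccc[c:2]([C:9]#[N:5])c1`, and how high is its barrier? In the reactant, the ring carbon C2 bears N5, and N5 bears C9, the end atom of the isocyano group. The step drawn here, read from left to right, is a rearrangement of an isocyanide to a nitrile.

The ring of the reactant is a benzene ring of six carbon atoms. It carries two groups, the isocyano group and the trifluoromethyl group, and these stand meta to each other. The two ring carbons next to C2 each bear one hydrogen, and one of them lies between C2 and the ring carbon that holds the trifluoromethyl group. That group is a carbon with three fluorine atoms, attached to the ring by a single bond.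

N5 has two neighbours: C2, through a single bond, and C9, through a triple bond. As drawn, N5 has a formal positive charge and C9 a formal negative charge. C9 has no other neighbour, neither a hydrogen nor a substituent. One molecule stands on each side of the arrow, and both hold the same atoms. The ring, its hydrogens and the trifluoromethyl group are drawn alike on both sides.

Two bonds change: C2-N5 breaks and C2-C9 forms. In the product, C2 bears C9 through the new bond, C9 carries the triple bond to N5, N5 is the end atom of the cyano group, and both atoms are formally neutral.

The geometries come from B3LYP-D3(BJ)/def2-SVP; the barriers, electronic energies in the gas phase, count from the reactant at its lowest located minimum. This step's barrier reads 42.3 kcal/mol at B3LYP-D3(BJ)/def2-SVP and 39.6 kcal/mol at B3LYP-D3(BJ)/def2-TZVP, a move by -2.7 kcal/mol. Its class, 192 steps computed alike, has a median of -2.8 kcal/mol for that change, with eight of ten from -3.4 kcal/mol to -2.5 kcal/mol: this step lies inside that span. The barrier at B3LYP-D3(BJ)/def2-SVP with the class's median added came within 0.6 kcal/mol of the barrier at B3LYP-D3(BJ)/def2-TZVP in eight of ten or more of these steps: allow for as much on a next step of the class. For this step too the sum came within the allowance: 39.5 kcal/mol, 0.1 kcal/mol from its barrier at B3LYP-D3(BJ)/def2-TZVP.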